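Start with the groups on the reacting atoms in `C[N+:7](=[CH2:4])[N-:3]C(=O)C(F)(F)F.C[CH:1]=[CH2:8]>>C[N:7]1[CH2:4][CH2:8][C@@H:1](C)[N:3]1C(=O)C(F)(F)F`. In the azomethine imine, N7 bears the formal plus charge, carries a methyl group and is double-bonded to C4, a methylene carbon. N3, bonded to N7, bears the formal minus charge and carries a trifluoroacetyl group, whose carbonyl carbon is bonded directly to N3. The alkene is propene: C8 is its methylene end, and C1 carries a methyl group and one hydrogen. As drawn, from left to right, this step is a 1,3-dipolar cycloaddition of an azomethine imine to an alkene. Two bonds form. C4-C8 joins the methylene carbon of the azomethine imine to the methylene end of propene, and N3-C1 joins the negatively charged nitrogen to the methyl-bearing alkene carbon. C4-N7 drops to a single bond, and C8-C1 drops to a single bond. The product has a new five-membered ring made of N7, C4, C8, C1 and N3. Its two nitrogens carry no formal charge, and C1 is now a stereocentre bearing a methyl group, a hydrogen, N3 and C8. The computed transition state is the exo one, with the methyl group on C1 as the reference group. Gas phase, electronic energies, barriers from the separated molecules; the geometries come from B3LYP-D3(BJ)/def2-SVP. The barrier of this step: 3.0 kcal/mol at B3LYP-D3(BJ)/def2-SVP; 9.5 kcal/mol at ωB97M-V/def2-TZVP; the move, +6.5 kcal/mol. Computed alike, 339 steps of its class show a median move of +5.8 kcal/mol; eight of ten are found in the span from +4.4 kcal/mol to +7.4 kcal/mol: this step lies inside that span. Take the barrier at B3LYP-D3(BJ)/def2-SVP of a next step computed alike and add the median of its class; the barrier at ωB97M-V/def2-TZVP should lie within 1.6 kcal/mol of that: among the steps counted the allowance covered eight of ten or more. Left as they are, this step's two barriers are 6.5 kcal/mol apart; the sum with the median is 8.8 kcal/mol, 0.7 kcal/mol the distance left: within the allowance. None of the 339 steps counted is this step.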